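Let us put on the board only what the forecaster could see: the reactant `C[C:7](/C=C\[C:5]1([CH3:3])C[CH2:1]1)=[O:4]`, the product `C[C:7]1([OH:4])C=C[C:5](=[CH2:3])C[CH2:1]1`, the bonds that change, the method and the medium. It had no geometry of the saddle point and no energy of any kind.

We read the drawings ourselves. In the reactant C5 is a ring carbon of a cyclopropane, and it carries the methyl group C3, whose hydrogen H3 is the one that changes partners. The cis double bond ties C5 to the carbonyl carbon C7, which bears O4 and a methyl group. In the product C1 is bonded to C7, so a six-membered carbocycle has closed, O4 carries the former H3, and C3 is an exocyclic methylene carbon on C5. Four bonds are made or lost between the two drawings: C1-C7 forms, O4-H3 forms, C5-C1 breaks, C3-H3 breaks. Besides these, C5-C3 rises to a double bond and C7-O4 drops to a single bond. The reacting atoms form a ring of six at the transition state.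

Now the forecast. The forecaster reasoned that opening the three-membered ring, a new conjugated diene and a strong bond from oxygen to hydrogen should pull the reaction toward the product. It also reasoned that a carbon-carbon bond and a bond from carbon to hydrogen would have to be given up with only partial compensation, so the barrier should not be small. The forecaster mistakenly took the carbons involved to be unactivated (C5 is in fact an allylic cyclopropane carbon and C7 a carbonyl carbon), and thought that this supposed lack of activation would keep the barrier from coming out lower. On the geometry, the forecaster argued that the stabilising effects should place the transition state in the middle, neither reactant-like nor product-like. It expected the C1-C7 contact to be forming but still long. It expected H3 to be shared between C3 and O4, with the distance to oxygen somewhat above its final value.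

We turn to the calculation, geometry before energies. The saddle point shows C1-C7 at 1.96 Å and O4-H3 at 1.52 Å and C5-C1 at 2.05 Å and C3-H3 at 1.21 Å at the transition state. To ask what these distances mean for the bonding we need one convention: the bond orders are of Wiberg's kind, in the IAO basis and the charges are IAO charges, at B3LYP-D3(BJ)/def2-SVP on the data set's geometries. For the pair of carbon-carbon bonds the calculation gives a C1-C7 bond order of 0.55 at the transition state and a C5-C1 bond order of 0.35. For the hydrogen it gives an O4-H3 bond order of 0.24 and a C3-H3 bond order of 0.64. Set as shares of each bond's change: C1-C7 has made 57% of its change in bond order, and C5-C1 has made 64% of its change in bond order. For the two bonds to H3: O4-H3 has made 27% of its change in bond order, and C3-H3 has made 32% of its change in bond order. Comparing the carbon skeleton with the hydrogen: at the transition state, C1-C7 is further along than O4-H3, and at the transition state, C3-H3 is less advanced than C5-C1. Over all four, on average the four forming and breaking bonds stand at 45% of their change in bond order at the transition state. The two bonds that only change order show a C5-C3 bond order of 1.24 and a C7-O4 bond order of 1.34.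

How high does this saddle point stand? A word on bookkeeping before the answer: barriers are counted from the reactant as the data set optimised it on its own; unless something else is named they are given in electronic energy, in the gas phase, at B3LYP-D3/TZVP. The RGD1 data set gives the energies, at B3LYP-D3/TZVP; ours, on the set's geometries, are the bond orders and charges, at B3LYP-D3(BJ)/def2-SVP; the set assigned the saddle point to this reaction with a trained classifier, and it reports no path followed from it at a DFT level. The calculation gives a barrier in electronic energy at B3LYP-D3/TZVP in the gas phase (above the reactant as the data set optimised it on its own) that comes to 65.0 kcal/mol. Between the two sides it gives a -14.3 kcal/mol reaction energy in electronic energy at B3LYP-D3/TZVP in the gas phase (between the molecules of the two sides, each as the data set optimised it on its own). For the way back it gives a 79.3 kcal/mol reverse barrier in electronic energy at B3LYP-D3/TZVP in the gas phase (above the product as the data set optimised it on its own).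

That leaves the verdicts, item by item. On the character of the saddle point: the blind forecast that the transition state would be central holds: this is a central transition state. On the new carbon-carbon contact: the blind forecast of 2.20 Å for C1-C7 at the transition state was 0.24 Å too long. On the hydrogen and the oxygen: the forecast of 1.35 Å for O4-H3 was 0.17 Å too short. On the height: the blind forecast of 34.0 kcal/mol for the barrier in electronic energy at B3LYP-D3/TZVP in the gas phase (above the reactant as the data set optimised it on its own) was 31.0 kcal/mol too low.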